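I look at the drawing and name what sits where: `Fc1cc(F)cc([C:5]#[N+:10][N-:2][C:3]2=[C:6]([CH3:7])CCC2)c1>>Fc1cc(F)cc(/[CH:5]=[N:10]/[N:2]=[C:3]2/CCC[C:6]2=[CH2:7])c1`. C5 carries a phenyl ring with two fluorines on it, and it is joined to N10, which holds the positive charge. N10 is joined to N2, which holds the negative charge. N2 sits on C3. C3 belongs to a five-membered ring and is double-bonded to C6, another ring atom. C6 carries the methyl group. Its carbon is C7, and H7 is one of its hydrogens. C6, C3, N2 and N10 lie between C7 and C5.

The step drawn here, read from left to right, is a [1,6] shift of hydrogen from a methyl group, cis to the dipole on the far carbon of the vinyl group, to the nitrile carbon of an N-vinyl nitrile imine, giving an azine. This shift is one of two rival steps of this nitrile imine, and this calculation does not show it to beat the other, ring closure to a 4H-pyrazole.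

I write down the changes as drawn. H7-C7 breaks. H7-C5 forms. C7-C6 rises to a double bond. C3-N2 rises to a double bond. C6-C3 drops to a single bond. N10-C5 is drawn triple on the left and double on the right. Two questions are open. Where does H7 stand between C7 and C5 at the saddle point? Does H7 carry charge with it on the way?

I take the geometry now. The optimised structure has H7-C5 at 1.38 Å and H7-C7 at 1.35 Å at the transition state. For scale, I set beside these H7-C7 measuring 1.11 Å at the reactant end of the path and H7-C5 measuring 1.10 Å at the product end of the path. I check the motion too: the saddle point has a single imaginary frequency of 1334i cm-1, and H7-C5 makes up 50% of the stretching of the two forming and breaking bonds in the imaginary mode.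

Lengths give me positions. I still need a measure of progress. Which of the two bonds has come further? By bond order is meant the Wiberg bond order in the IAO basis, by charge the IAO charge, at B3LYP-D3(BJ)/def2-SVP. H7-C5 stands at 46% of its change in bond order at the transition state, and H7-C7 stands at 48% of its change in bond order. At the transition state, H7-C7 and H7-C5 are about equally far along. The transition state is central, and along the path the bonds change in one stage.

Now the charge question. I stay with the travelling atom. The calculation places 0.13 e on H7 at the reactant end of the path and 0.12 e on H7 at the transition state. I turn to the carbon it leaves, where the calculation places -0.39 e on C7 at the reactant end of the path and -0.34 e on C7 at the transition state. I turn to the carbon it reaches, with 0.04 e on C5 at the reactant end of the path and -0.01 e on C5 at the transition state.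

That leaves the height. Unless the sentence names something else, read every energy as electronic energy at ωB97X-D/def2-TZVP on geometries from B3LYP-D3(BJ)/def2-SVP in the gas phase and every barrier as measured from the reactant at its lowest located minimum. This step has a barrier that comes to 26.1 kcal/mol in electronic energy above the reactant at its lowest located minimum at ωB97X-D/def2-TZVP//B3LYP-D3(BJ)/def2-SVP in the gas phase. I go on to the azine `C=C1CCC/C1=N/N=C/c1cc(F)cc(F)c1`, and there I write down a reaction energy of -26.1 kcal/mol in electronic energy between the reactant and the product, each at its lowest located minimum at ωB97X-D/def2-TZVP//B3LYP-D3(BJ)/def2-SVP in the gas phase.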